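Student: How high is the barrier when `C/C=C(\O)C=C(N)N` closes to `CC1C(O)=CC1(N)N`, and what does the transition state look like?

Tutor: Let me start with how a forecaster who saw only the two structures went about it. The forecaster pictured a ring closure of a four-carbon chain whose ends join. It reasoned that nothing else is made or broken, so the cost should come from twisting the two end carbons and from giving up the conjugation of the open chain. The forecaster argued that the two amino groups and the hydroxy group spread electron density over the open chain, and that the closed ring would keep only a small share of this delocalisation. The forecaster concluded that the closure should cost energy, that the barrier should be high, and that the transition state should be late, with the new bond short. The forecaster thought that the amino groups could let one chain end carry positive charge while the enol end held the negative share, and it expected this to soften the barrier somewhat.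

Now read the structures yourself in the labelled form, `C/[CH:1]=[C:2](\O)[CH:5]=[C:9](N)N>>C[CH:1]1[C:9](N)(N)[CH:5]=[C:2]1O`. The chain runs C1, C2, C5, C9. C1 bears the methyl group, C2 the hydroxy group and C9 both amino groups. C9-C1 forms, and a ring of four atoms closes. C2-C1 drops to a single bond, C2-C5 rises to a double bond, and C9-C5 drops to a single bond.

On the course of these four changes, along the path the bonds change in one stage. The saddle point that the calculation locates has a single imaginary frequency of 413i cm-1. There the calculation gives C9-C1 measuring 2.19 Å at the transition state, and at the far side it gives C9-C1 measuring 1.60 Å at the product end of the path.

To ask how far each bond has come we need a definition: by bond order is meant the Wiberg bond order in the IAO basis, by charge the IAO charge, at B3LYP-D3(BJ)/def2-SVP. The calculation gives C9-C1 with a bond order of 0.45 at the transition state and C2-C5 with a bond order of 1.52. The two bonds that give up their double character appear as C2-C1 with a bond order of 1.25 and C9-C5 with a bond order of 1.17. As a share of the whole way, C9-C1 has made 47% of its change in bond order.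

What about the charges on the two chain ends? At the start the calculation gives a charge of -0.25 e on C1 at the reactant end of the path and a charge of 0.25 e on C9. At the saddle point it gives a charge of -0.23 e on C1 at the transition state and a charge of 0.27 e on C9.

Now the energies, with one convention stated beforehand: barriers are counted from the minimum at the reactant end of the path; unless something else is named they are given in electronic energy, in the gas phase, at ωB97M-V/def2-TZVP//B3LYP-D3(BJ)/def2-SVP. For the climb, the same saddle point gives a barrier in electronic energy above the minimum at the reactant end of the path in the gas phase of 43.5 kcal/mol at B3LYP-D3(BJ)/def2-SVP, 45.2 kcal/mol at M06-2X/def2-TZVP and 43.9 kcal/mol at ωB97M-V/def2-TZVP. For the whole step the calculation gives a reaction energy of 14.6 kcal/mol in electronic energy between the minima at the two ends of the path at ωB97M-V/def2-TZVP//B3LYP-D3(BJ)/def2-SVP in the gas phase.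

That leaves the three guesses, taken one at a time. On the height of the climb: the blind forecast of 38.0 kcal/mol for the barrier in electronic energy above the minimum at the reactant end of the path at ωB97M-V/def2-TZVP//B3LYP-D3(BJ)/def2-SVP in the gas phase came out 5.9 kcal/mol too low. On the length of the new bond: the blind forecast of 2.12 Å for C9-C1 at the transition state came out 0.07 Å too short, which counts as a hit. On the place of the saddle point along the path: the blind forecast that the transition state would be late does not hold: this is a central transition state.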